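In `C1CC1[C:4]([CH:1]=[CH2:6])=[CH2:9].C=C[CH:2]=[O:5]>>C=C[C@@H:2]1[CH2:6][CH:1]=[C:4](C2CC2)[CH2:9][O:5]1` the bonds to make are C6-C2 and C9-O5. As drawn, from left to right, this step is a hetero-Diels-Alder reaction of a diene with a heterodienophile. The other four changes are shifts of order in bonds already present, and every atom stays attached to the neighbours it starts with. Start with the diene, `[CH2:6]=[CH:1][C:4](=[CH2:9])C1CC1`. Its chain of four carbons runs C9, C4, C1, C6, with a double bond C4-C9 at one end, a double bond C6-C1 at the other and the single bond C1-C4 in the middle. C4 carries a cyclopropyl group, a three-membered ring whose bonds stay untouched in this step. C1 carries one hydrogen, and C6 and C9 are methylene ends with two hydrogens each. The two ends of the diene differ in their neighbours: C9 stands next to the carbon with the cyclopropyl group, C6 next to the carbon with the hydrogen. The partner is acrolein, `C=C[CH:2]=[O:5]`. It has two double bonds, and the one that reacts is C2-O5, the carbon-oxygen double bond of the aldehyde. C2 bears one hydrogen and a vinyl group, and that vinyl group comes through unchanged. The methylene end C6 bonds to the aldehyde carbon C2, and the methylene end C9 bonds to the oxygen O5. C6-C1 drops to a single bond, C4-C9 drops to a single bond, C2-O5 drops to a single bond, and C1-C4 rises to a double bond. What is new in `C=C[C@@H:2]1[CH2:6][CH:1]=[C:4](C2CC2)[CH2:9][O:5]1` is a six-membered ring of five carbons and O5, which is now bonded to C2 and C9; the ring's one double bond is C1-C4, with the cyclopropyl group on C4, and C2 is a stereocentre bearing the vinyl group and one hydrogen. On geometries from B3LYP-D3(BJ)/def2-SVP throughout: electronic energies in the gas phase, with barriers from the separated molecules. This step's barrier is 28.1 kcal/mol at M06-2X/def2-TZVP and 28.8 kcal/mol at ωB97M-V/def2-TZVP: it moves by +0.7 kcal/mol. The 638 steps of its class computed alike show -0.2 kcal/mol in the median for that change, eight of ten between -1.2 kcal/mol and +0.8 kcal/mol: this step lies inside that span. The class's median move, -0.2 kcal/mol, is small: what counts on a next step of this class computed alike is the allowance: the barrier at M06-2X/def2-TZVP with the median added came within 1.0 kcal/mol of the barrier at ωB97M-V/def2-TZVP in eight of ten or more of these steps. Held against this step: the sum, 27.9 kcal/mol, lies 0.9 kcal/mol from the barrier at ωB97M-V/def2-TZVP, 28.8 kcal/mol: inside the allowance.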